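`[H]/N=[C:4](/N)[N@@H+:2](CC)[O-:6]`

C4-O6 forms and N2-C4 breaks in the step `[H]/N=[C:4](/N)[N@@H+:2](CC)[O-:6]>>[H]/N=[C:4](/N)[O:6][NH:2]CC`. The class of this step gathers steps that start from one molecule, drawn from a public data set and recomputed alike, in each of which, as here, a carbon-oxygen bond forms and a carbon-nitrogen bond breaks. The sorting looks at the changing bonds and at which of them share an atom, at nothing beyond in the molecule; the members hold up to 10 non-hydrogen atoms.

What does the reactant hold at the reacting atoms? C4 carries three nitrogens: a double-bonded imine nitrogen with its hydrogen, an amino group, and N2. N2 bears four different groups: C4, O6, a hydrogen and an ethyl group. N2 has the formal positive charge. O6, bonded to N2 alone, has the formal negative charge, and the molecule as a whole is neutral.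

How do the two reacting ends stand to each other? C4 and O6 are both neighbours of N2, so the new bond joins two atoms that share one partner. The step is a shift of C4 from N2 to O6 within one molecule.

What is new in the product? In `[H]/N=[C:4](/N)[O:6][NH:2]CC`, C4 bears O6 in place of N2, beside its imine nitrogen and its amino group. O6 now has two bonds, one to C4 and one to N2. N2 bears O6, a hydrogen and the ethyl group, and both formal charges are gone.

On geometries from B3LYP-D3(BJ)/def2-SVP throughout: electronic energies in the gas phase, with barriers from the minimum at the reactant end of the path. 27.2 kcal/mol at M06-2X/def2-TZVP, 26.6 kcal/mol at ωB97M-V/def2-TZVP: this step's barrier moves by -0.6 kcal/mol between the two. Over 145 steps of the class, computed alike, that change has a median of -2.1 kcal/mol; its middle eight tenths run from -3.2 kcal/mol to +0.1 kcal/mol: this step lies inside that span. Here the allowance outweighs the class's median move, -2.1 kcal/mol; take the barrier at M06-2X/def2-TZVP of a next step computed alike and add the median of its class; the barrier at ωB97M-V/def2-TZVP should lie within 2.2 kcal/mol of that: of the steps counted, eight of ten or more bear that out. This step's own barriers, 27.2 kcal/mol at M06-2X/def2-TZVP and 26.6 kcal/mol at ωB97M-V/def2-TZVP, differ by 0.6 kcal/mol; the class's median added gives a sum of 25.1 kcal/mol, 1.5 kcal/mol away: within the allowance; here the barrier at M06-2X/def2-TZVP taken as it is lies nearer than the sum. This step is one of the 145 steps counted.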